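In `C/[N:9]=[N+:1](\C)[N-:5]C.N#CC[CH:2]=[CH2:6]>>C[N:9]1[N:1](C)[N:5](C)[C@H:2](CC#N)[CH2:6]1`, the bonds to be made are N9-C6 and N5-C2. N9-N1 drops to a single bond, and C6-C2 drops to a single bond.

As drawn, from left to right, this step is a 1,3-dipolar cycloaddition of an azimine to an alkene.

What is the molecule with the nitrogens? `C/[N:9]=[N+:1](\C)[N-:5]C` is an open chain of three nitrogens, N9, N1 and N5, and each of the three bears one methyl group. N1, the middle atom, carries a formal positive charge and N5 a formal negative charge, while N9 is formally neutral.

And the alkene? `[CH2:6]=[CH:2]CC#N` has its double bond at the end of a chain: C6 is a methylene end with two hydrogens, and C2 bears one hydrogen and a cyanomethyl group, whose cyano group stands one carbon away from C2.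

What stands on the right? `C[N:9]1[CH2:6][C@@H:2](CC#N)[N:5](C)[N:1]1C` is a single molecule with a five-membered ring of three nitrogens and two carbons, in the order N9, N1, N5, C2, C6. All the ring bonds are single bonds, and the formal charges of N1 and N5 are gone. C2 is a stereocentre, drawn as one configuration, and holds the cyanomethyl group and one hydrogen.

Electronic energies in the gas phase are used throughout; both levels are run on one set of geometries, from B3LYP-D3(BJ)/def2-SVP; by reaction energy is meant the difference between the separate, relaxed molecules of the two sides.

For this step the calculation gives a reaction energy of -35.6 kcal/mol at M06-2X/def2-TZVP and of -37.1 kcal/mol at ωB97M-V/def2-TZVP: a shift of -1.5 kcal/mol.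

Among the 232 steps counted for this class, the shift has its median at -2.1 kcal/mol; -2.6 kcal/mol to -1.2 kcal/mol holds eight of ten; this step, one of those counted, lies inside that span.

On a further step of the class, take 2.1 kcal/mol off the value at M06-2X/def2-TZVP, and the result estimates that step's reaction energy at ωB97M-V/def2-TZVP, allowing 0.9 kcal/mol, that span's farthest reach from its median; that margin is on the change of level alone.

This step by the rule: -35.6 kcal/mol less 2.1 kcal/mol comes to -37.7 kcal/mol; the value computed at ωB97M-V/def2-TZVP is -37.1 kcal/mol, a gap of 0.6 kcal/mol, inside the margin.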